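`C[C:1]#[N+:2][O-:4].C1C[C:7](=[O:8])C1>>C[C:1]1=[N:2][O:4][C:7]2(CCC2)[O:8]1`

`[CH:1]#[N+:2][O-:4].C1C[C:7](=[O:8])C1>>C1C[C:7]2(C1)[O:4][N:2]=[CH:1][O:8]2`

As drawn, from left to right, either reaction is a 1,3-dipolar cycloaddition of a nitrile oxide to a carbonyl group.

The single change between the two structures lies on C1, the carbon of the nitrile oxide: the methyl member carries a methyl group there, the hydrogen member a hydrogen atom. The nitrile oxide of the methyl member is acetonitrile oxide, that of the hydrogen member formonitrile oxide; in each, C1 is triply bonded to N2, which bears a positive formal charge, and N2 to O4, which bears a negative one. The partner in both is cyclobutanone, a four-membered carbon ring in which C7 carries the carbonyl oxygen O8. In both reactions two bonds form, C1-O8 and O4-C7. No bond breaks: O8-C7 drops to a single bond, and C1-N2, triple as drawn, stands as a double bond in the product. The changed group therefore sits on a reacting atom, one end of the new C1-O8 bond. Each product is a five-membered ring of C1, N2, O4, C7 and O8, joined at C7 as a spiro centre to the four-membered ring.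

The barriers are told in electronic energy, all of them at B3LYP-D3(BJ)/def2-SVP; the energies in both media rest on the geometries optimised in the gas phase; the zero of both barriers is the separated molecules; a gap is called only where it is larger than 1.0 kcal/mol. In the gas phase, the methyl member has a barrier of 10.7 kcal/mol and the hydrogen member one of 14.4 kcal/mol; the gap is 3.7 kcal/mol, and the lower barrier is the methyl member's. For the methyl member the barrier in a conductor-like polarizable continuum model of toluene is 12.7 kcal/mol, for the hydrogen member it is 16.2 kcal/mol: the two lie 3.5 kcal/mol apart, and the methyl member has the lower barrier. With the change of medium the methyl member's barrier moves by +2.0 kcal/mol and the hydrogen member's by +1.8 kcal/mol; taken as the hydrogen member's barrier less the methyl member's, the gap is +3.7 kcal/mol in the gas phase and +3.5 kcal/mol in the conductor-like model of toluene, a move of 0.2 kcal/mol. Among 38 counted pairs that 39 reactions of the class form, the sizes of the moves have these medians: 1.4 kcal/mol for a barrier, 0.2 kcal/mol for a gap; for eight of ten gaps the move is 0.3 kcal/mol or less; of the 33 pairs whose gap is called in the gas phase, the order is kept in the conductor-like model of toluene by 32, turned round by none and too close to call for 1; this pair is one of those counted. With a further pair of the class in view, the gap in the conductor-like model of toluene is estimated as the gap in the gas phase, plus or minus 0.3 kcal/mol in eight cases of ten; a barrier by itself moves by 1.4 kcal/mol in the median, at least twice as far as a gap (0.2 kcal/mol); what is counted is how the change of medium carries through a pair, not the error of the continuum model. With 0.2 kcal/mol, the move of this pair's gap lies within the 0.3 kcal/mol that eight of ten keep; and the order stands: the lower barrier is the methyl member's in the gas phase and in the conductor-like model of toluene.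

How often such an estimate holds was counted on some computed cases of the class; for further cases it may hold less often.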